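The question: for the step `CCS[C@H]1C[C@@H:2]2[CH:9]=[CH:3][C@H:6]1[N:8]=[N:5]2>>CCS[C@H]1C[CH:2]=[CH:9][CH:3]=[CH:6]1.[N:5]#[N:8]`, how high is the barrier, how long are the two breaking bonds at the transition state, and how far along the path does that transition state lie?

The forecaster could see the drawn structures, the bonds that change, the level and the medium; it could see no number of the calculation. As drawn, from left to right, this step is a retro-Diels-Alder loss of dinitrogen from the bridged adduct of an azine and an alkene or allene.

The answer starts from the drawing. The reactant `CCS[C@H]1C[C@@H:2]2[CH:9]=[CH:3][C@H:6]1[N:8]=[N:5]2` has a six-membered carbon ring. Two nitrogens, N5 and N8, are joined by a double bond and form a bridge across that ring, with N5 on C2 and N8 on C6. C2 and C6 each bear one hydrogen. The ring double bond lies between C9 and C3, on one side of the bridge. On the other side, the ethylthio group stands on the ring carbon bonded to C6, and a methylene group links that carbon to C2. On the right of the arrow stand the ring `CCS[C@@H]1[CH:6]=[CH:3][CH:9]=[CH:2]C1` and the small molecule `[N:5]#[N:8]`. Two bonds break, C2-N5 and N8-C6. In the drawing, C2-C9 and C6-C3 each rise to a double bond, C3-C9 drops to a single bond, and N5-N8 rises to a triple bond.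

The forecaster reasoned that dinitrogen was an exceptionally stable fragment to release, and that the conjugated diene of the product would add to the driving force. It judged that driving force to be very large. Because the step should run strongly downhill, the transition state should sit early along the path. The forecaster pictured C2-N5 and N8-C6 as stretched but still within bonding distance at that point. It reasoned that both carbons bore hydrogen and that the ethylthio group stood on the neighbouring saturated carbon, so the two lengths should stay close. It also reasoned that the sulfur substituent could lend slight stabilization at the neighbouring terminus, so N8-C6 should be marginally the longer of the pair. For the barrier, the forecaster argued that the unsaturated ring would lose nitrogen with greater ease than a saturated counterpart. It reasoned that the diene conjugation should be felt already at the transition state, and that this should lower the barrier.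

Now to the calculation, beginning with the geometry of the two bonds. The path starts from a C2-N5 distance of 1.52 Å at the reactant end of the path and an N8-C6 distance of 1.52 Å. The saddle point of the path has a C2-N5 distance of 1.81 Å at the transition state, and the forecast of 1.94 Å for C2-N5 was 0.13 Å too long, which counts as a hit. The same structure has an N8-C6 distance of 1.82 Å, and the forecast of 1.98 Å for N8-C6 was 0.16 Å too long. C2-N5 at the transition state, 1.81 Å, and N8-C6, 1.82 Å, are about the same.

Bond orders and charges describe the same structure. Charges are IAO charges and bond orders are Wiberg bond orders in the IAO basis, at B3LYP-D3(BJ)/def2-SVP. The two breaking bonds show a bond order of 0.60 for C2-N5 at the transition state and a bond order of 0.59 for N8-C6. The nitrogen bridge carries a bond order of 2.32 for N5-N8. In the carbon ring stand a bond order of 1.24 for C2-C9, a bond order of 1.24 for C6-C3 and a bond order of 1.59 for C3-C9. For the carbon end of the first breaking bond, the calculation sets C2 with a charge of -0.05 e at the reactant end of the path beside C2 with a charge of -0.07 e at the transition state. For its nitrogen end, it sets N5 with a charge of -0.10 e at the reactant end of the path beside N5 with a charge of -0.07 e at the transition state.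

How far along the path does the transition state lie? C2-N5 stands at 35% of its change in bond order, and N8-C6 stands at 36% of its change in bond order. At the transition state, N8-C6 and C2-N5 are about equally far along, with a synchronicity of 0.99 at the transition state. The path has a single stage, and along the path N8-C6 and C2-N5 change together. On average the two breaking bonds stand at 35% of their change in bond order at the transition state, and the blind forecast that the transition state would be early holds: this is an early transition state.

The energies remain. Here the level is ωB97M-V/def2-TZVP//B3LYP-D3(BJ)/def2-SVP in the gas phase, energies are told in electronic energy and a barrier is measured from the reactant at its lowest located minimum, save where something else is named. For the whole step the calculation arrives at a reaction energy that comes to -39.8 kcal/mol in electronic energy between the separate, relaxed molecules of the two sides at ωB97M-V/def2-TZVP//B3LYP-D3(BJ)/def2-SVP in the gas phase. The last part of the question is the barrier. With the saddle point and the minima on both sides kept as optimised at B3LYP-D3(BJ)/def2-SVP, the barrier in electronic energy above the reactant at its lowest located minimum in the gas phase comes to 7.4 kcal/mol at B3LYP-D3(BJ)/def2-SVP, 6.2 kcal/mol at B3LYP-D3(BJ)/def2-TZVP, 11.5 kcal/mol at ωB97X-D/6-311+G(d,p), 11.2 kcal/mol at ωB97X-D/def2-TZVP and 10.8 kcal/mol at ωB97M-V/def2-TZVP. The blind forecast of 22.0 kcal/mol for the barrier in electronic energy above the reactant at its lowest located minimum at ωB97M-V/def2-TZVP//B3LYP-D3(BJ)/def2-SVP in the gas phase was 11.2 kcal/mol too high.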